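Look at what sits on the reacting atoms in `COC[NH2+:3][BH3-:1].CC(=O)OC[CH:2]=[O:5]>>COC[NH:3][BH2:1].CC(=O)OC[CH2:2][OH:5]`. N3 carries a methoxymethyl group, H3 and B1, and B1 carries H1. N3 is drawn with a positive formal charge and B1 with a negative one. C2 is the aldehyde carbon, double-bonded to O5, and beside it stands a methylene that bears an acetoxy group.

As drawn, from left to right, this step is a transfer of two hydrogens from an amine borane to a carbonyl group.

Which bonds change? H1-C2 and H3-O5 form, while H3-N3 and B1-H1 break, and C2-O5 drops to a single bond.

What would you predict from these structures alone? The forecaster pictured a cyclic transfer and reasoned that the charges at C2 and O5 should neutralize within one ring. It reasoned that the oxygen near N3 should make H3 more acidic, but it thought that the same oxygen should weaken the hydridic character of B1-H1. The forecaster expected the ester oxygen to make C2 easier to attack by hydride. The forecaster expected a barrier somewhat below that of a plain alkyl aldehyde. The forecaster judged that the neutral products should lose the charge separation of the reactant pairing. It expected the boron-nitrogen bond to gain double-bond character and the step to run downhill.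

Now for the energies, with one convention first: unless something else is named, barriers are counted from the separated molecules and given in electronic energy, in the gas phase, at ωB97M-V/def2-TZVP//B3LYP-D3(BJ)/def2-SVP. The calculation gives a 3.1 kcal/mol barrier at ωB97M-V/def2-TZVP//B3LYP-D3(BJ)/def2-SVP in the gas phase, in electronic energy, above the separated molecules. On the height of the saddle point, the blind forecast of 20.0 kcal/mol for the barrier in electronic energy above the separated molecules at ωB97M-V/def2-TZVP//B3LYP-D3(BJ)/def2-SVP in the gas phase was 16.9 kcal/mol too high.

What happens as you change the kind of energy? With zero-point energy in the count, you have a 3.8 kcal/mol barrier at ωB97M-V/def2-TZVP//B3LYP-D3(BJ)/def2-SVP in the gas phase, in electronic energy with zero-point energy, above the separated molecules. The enthalpy version is a 2.7 kcal/mol barrier at ωB97M-V/def2-TZVP//B3LYP-D3(BJ)/def2-SVP in the gas phase, in enthalpy, above the separated molecules. Free energy takes you to a 17.0 kcal/mol barrier at ωB97M-V/def2-TZVP//B3LYP-D3(BJ)/def2-SVP in the gas phase, in free energy (harmonic, 1 atm), above the separated molecules.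

The treatment of low modes after Grimme gives each vibration an entropy between that of a harmonic oscillator and that of a free rotor, closer to the rotor the softer the vibration, while zero-point energy and enthalpy stay harmonic. That treatment yields a 17.8 kcal/mol barrier at ωB97M-V/def2-TZVP//B3LYP-D3(BJ)/def2-SVP in the gas phase, in free energy (low modes after Grimme, 1 atm), above the separated molecules. Now change the standard state, and the harmonic route comes to a 15.1 kcal/mol barrier at ωB97M-V/def2-TZVP//B3LYP-D3(BJ)/def2-SVP in the gas phase, in free energy (harmonic, 1 M), above the separated molecules. The Grimme route comes to a 15.9 kcal/mol barrier at ωB97M-V/def2-TZVP//B3LYP-D3(BJ)/def2-SVP in the gas phase, in free energy (low modes after Grimme, 1 M), above the separated molecules.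

From where do you count? So far you have counted from the separated molecules. Now start from the complex of the two partners, and the calculation shows a 14.5 kcal/mol barrier at ωB97M-V/def2-TZVP//B3LYP-D3(BJ)/def2-SVP in the gas phase, in electronic energy, above the complex of the two partners. Its free-energy partner is a 15.8 kcal/mol barrier at ωB97M-V/def2-TZVP//B3LYP-D3(BJ)/def2-SVP in the gas phase, in free energy (harmonic, 1 atm), above the complex of the two partners.

Where does the step lead? The step delivers a -26.0 kcal/mol reaction energy at ωB97M-V/def2-TZVP//B3LYP-D3(BJ)/def2-SVP in the gas phase, in electronic energy, between the separate, relaxed molecules of the two sides. The path shows a -25.3 kcal/mol reaction energy at ωB97M-V/def2-TZVP//B3LYP-D3(BJ)/def2-SVP in the gas phase, in electronic energy, between the minima at the two ends of the path. Its companion value is a -26.5 kcal/mol reaction energy at B3LYP-D3(BJ)/def2-SVP in the gas phase, in electronic energy, between the minima at the two ends of the path. The blind forecast of -26.0 kcal/mol for the reaction energy in electronic energy between the separate, relaxed molecules of the two sides at ωB97M-V/def2-TZVP//B3LYP-D3(BJ)/def2-SVP in the gas phase was exactly right, which counts as a hit.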